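The forecaster saw the two drawn sides of one step, `[H]/[N:9]=[C:4](\N)[NH:6][CH:1](C(C)N)[CH3:3]>>N[C:4]([NH2:9])=[NH:6].CC(N)[CH:1]=[CH2:3]`, together with the bonds that change; no energy, no length and no bond order of the calculation was at hand. The reactant `[H]/[N:9]=[C:4](\N)[NH:6][CH:1]([CH3:3])C(C)N` carries a guanidine unit on C1 through N6, and C1 also bears the methyl carbon C3. The products are the free guanidine `[NH:6]=[C:4](N)[NH2:9]` and the alkene `[CH2:3]=[CH:1]C(C)N`. Reading the labels round, H3, C3, C1, N6, C4 and N9 close a ring of six atoms at the transition state. Within that ring C3-H3 breaks, N9-H3 forms and C1-N6 breaks. In the drawn structures C1-C3 rises to a double bond, C4-N6 rises to a double bond, and C4-N9 drops to a single bond.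

From these structures the forecaster reasoned toward a barrier. It reasoned that the imine nitrogen of a neutral guanidine should be strongly basic and well suited to take up a proton. The fragmentation was therefore expected to be easier than that of a simple alkylamine. The forecaster argued that the step would still be demanding, because a carbon-hydrogen bond and a carbon-nitrogen single bond would be cleaved in one motion. The new pi bonds were expected to repay only part of that cost. The amino-bearing group on C1 was thought to help slightly with positive character that might develop at C1. For the geometry, the forecaster expected the hydrogen to be roughly midway between its two partners at the saddle point. It reasoned that the bond to carbon would be somewhat more broken than the bond to nitrogen was made, because the nitrogen should be the better proton acceptor. The position of the transition state was guessed from the hydrogen being about midway.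

The hydrogen transfer comes up before anything else. In the reactant the optimised structure has C3-H3 at 1.10 Å at the reactant end of the path, and at the saddle point it has C3-H3 at 1.42 Å at the transition state. The forecast of 1.38 Å for C3-H3 was 0.04 Å too short, which counts as a hit. On the receiving side the hydrogen stands with N9-H3 at 1.27 Å, on its way to N9-H3 at 1.03 Å at the product end of the path. For this second distance, the blind forecast of 1.30 Å for N9-H3 at the transition state was 0.03 Å too long, which counts as a hit. The third bond of the set, between C1 and the guanidine nitrogen, goes from C1-N6 at 1.47 Å at the reactant end of the path to C1-N6 at 1.97 Å at the transition state.

Lengths alone do not say how much bonding is left, and for that a convention is needed: charges are IAO charges and bond orders are Wiberg bond orders in the IAO basis, at B3LYP-D3(BJ)/def2-SVP. By this measure C3-H3 has covered 58% of the way to its product bond order at the transition state, and N9-H3 has covered 57% of the way to its product bond order. As for the bond to the leaving group, C1-N6 has covered 51% of the way to its product bond order. Over the set, the three forming and breaking bonds have made 55% of their change in bond order on average. Concerning where the saddle point lies between the two ends, the blind forecast that the transition state would be central holds: this is a central transition state.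

There remains the height of the saddle point. On the convention of the energies, what follows is electronic energy at ωB97M-V/def2-TZVP on geometries from B3LYP-D3(BJ)/def2-SVP in the gas phase wherever nothing else is named, with each barrier counted from the minimum at the reactant end of the path. The climb from `[H]/N=C(\N)NC(C)C(C)N` comes out as a barrier of 51.6 kcal/mol in electronic energy above the minimum at the reactant end of the path at ωB97M-V/def2-TZVP//B3LYP-D3(BJ)/def2-SVP in the gas phase. The blind forecast of 46.0 kcal/mol for the barrier in electronic energy above the minimum at the reactant end of the path at ωB97M-V/def2-TZVP//B3LYP-D3(BJ)/def2-SVP in the gas phase was 5.6 kcal/mol too low.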